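Question: which bonds change in the step `CCO[C:2]1=[CH:10][CH:4]=[C:6](C)[CH2:9][CH2:7]1.Cl[C:1]#[CH:11]>>CCO[c:2]1[cH:10][cH:4][c:6](C)[cH:9][cH:7]1.Cl[CH:1]=[CH2:11]`, and what barrier does the calculation give for it?

The cyclohexadiene has two methylene carbons, C7 and C9, joined to each other in its six-membered ring; C7 stands next to C2, which carries the ethoxy group, and C9 stands next to C6, which carries the methyl group. The ring double bonds are C2-C10 and C4-C6, linked through C10-C4. The alkyne carries chlorine on C1 and one hydrogen on C11.

The step drawn here, read from left to right, is a transfer of two hydrogens from a cyclohexadiene to an alkyne, drawn as one step.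

C7 gives up H7 and C9 gives up H9: C7-H7 and C9-H9 break. On the alkyne, H7-C1 and H9-C11 form, and C11-C1 drops to a double bond. In the ring, C9-C7, C9-C6, C7-C2 and C10-C4 gain double-bond character, and C2-C10 and C4-C6 become bonds of a benzene ring, in which C7 and C9 each bear one hydrogen. The other product is chloroethene, with chlorine and the former H7 on C1 and two hydrogens on C11.

Electronic energies in the gas phase, barriers from the separated molecules; both levels on geometries from B3LYP-D3(BJ)/def2-SVP.

+4.1 kcal/mol: by so much this step's barrier moves from B3LYP-D3(BJ)/def2-SVP, 22.8 kcal/mol, to B3LYP-D3(BJ)/def2-TZVP, 26.9 kcal/mol.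

In its class 46 steps are computed alike, median move +3.8 kcal/mol; eight of ten are found in the span from +3.4 kcal/mol to +4.2 kcal/mol: this step lies inside that span.

For a next step computed alike expect the barrier at B3LYP-D3(BJ)/def2-TZVP within 0.4 kcal/mol of its barrier at B3LYP-D3(BJ)/def2-SVP plus the class's median: it held in eight of ten or more of these steps.

By themselves this step's two barriers differ by 4.1 kcal/mol; the sum with the median, 26.6 kcal/mol, is 0.3 kcal/mol off, within the allowance.

This step does not belong to the 46 steps counted. B3LYP-D3(BJ)/def2-TZVP puts this step's barrier too low: on the same geometries ωB97M-V/def2-TZVP gives 34.4 kcal/mol.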